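`C1CC(/[CH:5]=[S+:8]/[O-:2])C1.FC(F)(F)[C:4]#[CH:3]`

A cyclobutyl group sits on C5 of the first partner, where C5 is double-bonded to S8, S8 carries a formal positive charge and O2 a formal negative one. On the second partner, a trifluoromethyl group sits on C4 of a triple bond, and C3 bears a hydrogen. As drawn, the reaction is `C1CC(/[CH:5]=[S+:8]/[O-:2])C1.FC(F)(F)[C:4]#[CH:3]>>FC(F)(F)[C:4]1=[CH:3][O:2][S:8][C@H:5]1C1CCC1`.

As drawn, from left to right, this step is a 1,3-dipolar cycloaddition of a sulfine (a thiocarbonyl oxide) to an alkyne.

Which bonds change? C5-C4 and O2-C3 form, and C5-S8 drops to a single bond. C4-C3 is drawn as a double bond in the product, a ring of five atoms.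

What might be read from these structures alone? The forecaster reasoned that the trifluoromethyl group would leave the alkyne electron-poor. The forecaster thought the filled sulfine orbital would overlap best with the empty alkyne orbital at C5 and C4, which is probably mistaken, since that empty orbital is normally larger on the terminal C3. The forecaster concluded that this pairing would lower the barrier against a plain alkyne. It argued that a strong carbon-sulfur double bond and a stiff alkyne would push the other way. The forecaster expected a clearly downhill step, since two weak pi bonds would become sigma bonds. It reasoned that the weak sulfur-oxygen bond in the ring would offset part of that.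

How high is the climb? Throughout, barriers are counted from the separated molecules; unless something else is named they are given in electronic energy, in the gas phase, at ωB97M-V/def2-TZVP//B3LYP-D3(BJ)/def2-SVP. The saddle point stands at a barrier in electronic energy above the separated molecules at ωB97M-V/def2-TZVP//B3LYP-D3(BJ)/def2-SVP in the gas phase that comes to 17.5 kcal/mol. The blind forecast of 16.0 kcal/mol for the barrier in electronic energy above the separated molecules at ωB97M-V/def2-TZVP//B3LYP-D3(BJ)/def2-SVP in the gas phase lies 1.5 kcal/mol under the calculated value and counts as a hit.

What does the kind of energy do to that figure? Zero-point energy brings a barrier in electronic energy with zero-point energy above the separated molecules at ωB97M-V/def2-TZVP//B3LYP-D3(BJ)/def2-SVP in the gas phase that comes to 18.6 kcal/mol. Next comes a barrier in enthalpy above the separated molecules at ωB97M-V/def2-TZVP//B3LYP-D3(BJ)/def2-SVP in the gas phase that comes to 18.1 kcal/mol. The next quantity weighs the entropy term at a chosen temperature along with the heat term. The calculation reaches a barrier in free energy (harmonic, 1 atm) above the separated molecules at ωB97M-V/def2-TZVP//B3LYP-D3(BJ)/def2-SVP in the gas phase that comes to 30.9 kcal/mol. The treatment of the low modes brings a barrier in free energy (low modes after Grimme, 1 atm) above the separated molecules at ωB97M-V/def2-TZVP//B3LYP-D3(BJ)/def2-SVP in the gas phase that comes to 31.8 kcal/mol. The standard state then gives a barrier in free energy (harmonic, 1 M) above the separated molecules at ωB97M-V/def2-TZVP//B3LYP-D3(BJ)/def2-SVP in the gas phase that comes to 29.0 kcal/mol, and beside it stands a barrier in free energy (low modes after Grimme, 1 M) above the separated molecules at ωB97M-V/def2-TZVP//B3LYP-D3(BJ)/def2-SVP in the gas phase that comes to 29.9 kcal/mol.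

What does the method do? Keeping the structures of the saddle point and of the minima on both sides as B3LYP-D3(BJ)/def2-SVP gave them, the barrier in electronic energy above the separated molecules in the gas phase is 6.2 kcal/mol at B3LYP-D3(BJ)/def2-SVP, 11.7 kcal/mol at M06-2X/6-311+G(d,p), 15.3 kcal/mol at PBE0-D3(BJ)/def2-TZVP, 11.1 kcal/mol at ωB97X-D/def2-SVP and 17.5 kcal/mol at ωB97M-V/def2-TZVP. Taking the levels one at a time, going from B3LYP-D3(BJ)/def2-SVP to M06-2X/6-311+G(d,p)//B3LYP-D3(BJ)/def2-SVP, in electronic energy in the gas phase, raises the barrier, counted from the separated molecules, by 5.5 kcal/mol. In the same way, going from B3LYP-D3(BJ)/def2-SVP to PBE0-D3(BJ)/def2-TZVP//B3LYP-D3(BJ)/def2-SVP, in electronic energy in the gas phase, raises the barrier, counted from the separated molecules, by 9.1 kcal/mol. Likewise, going from B3LYP-D3(BJ)/def2-SVP to ωB97X-D/def2-SVP//B3LYP-D3(BJ)/def2-SVP, in electronic energy in the gas phase, raises the barrier, counted from the separated molecules, by 4.9 kcal/mol.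

Where does the step lead? The path ends in a reaction energy of -57.0 kcal/mol in electronic energy between the minima at the two ends of the path at ωB97M-V/def2-TZVP//B3LYP-D3(BJ)/def2-SVP in the gas phase. Its counterpart is a reaction energy of -67.4 kcal/mol in electronic energy between the minima at the two ends of the path at B3LYP-D3(BJ)/def2-SVP in the gas phase. The calculation also has a reaction energy of -60.9 kcal/mol in electronic energy between the separate, relaxed molecules of the two sides at ωB97M-V/def2-TZVP//B3LYP-D3(BJ)/def2-SVP in the gas phase. The blind forecast of -38.0 kcal/mol for the reaction energy in electronic energy between the separate, relaxed molecules of the two sides at ωB97M-V/def2-TZVP//B3LYP-D3(BJ)/def2-SVP in the gas phase lies 22.9 kcal/mol over the calculated value.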